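`CC1=CC(=O)[C@@]2(O[C@H]2[C:4](C)=[O:3])C(=O)N1.[IrH+:6]<-1<-2<-3<-4<-5(<-[cH-]6[cH]4[cH]1[cH]2[cH]63)[O:7]CC[NH:1]5C>>CC1=CC(=O)[C@@]2(O[C@H]2[C@H:4](C)[OH:3])C(=O)N1.[Ir+:6]1<-2<-3<-4<-5([O:7]CC[N:1]1C)<-[cH]1[cH]2[cH]3[cH]5[cH-]41`

Begin at the methyl group on the six-membered ring of the substrate. Its carbon is double-bonded to the next ring carbon, and a ketone follows. After the ketone comes a carbon shared with a three-membered ring that holds an oxygen, and an amide carbonyl and its nitrogen, with one hydrogen, complete the ring. The other carbon of that epoxide carries an acetyl group, where C4 bears a methyl group and is double-bonded to O3. This carbonyl is the one to watch. The step is the reduction of a carbonyl group by an iridium hydride and the amine bound beside it. Now cross to the second molecule and walk along it to the metal. At the start Ir6 carries cyclopentadienyl and an amino alkoxide. N1 carries H1, a methyl group and a two-carbon chain ending at O7, and the chain makes a five-membered ring with Ir6, which also carries H6. A neural network potential named OrbMol v2 produced the energies and geometries. An arrow marks a ligand atom that lends electrons to the metal, and neighbouring carbons with arrows are held side-on as one unit. The whole is neutral, as the charges drawn on the metal and on its ring cancel. By the drawing, C4-H6 and O3-H1 form, and Ir6-H6 and N1-H1 break. The two drawn molecules form a single complex at the start and at the end. The end drawing shows C4 as an alcohol carbon beside the same epoxide, and N1 left with its methyl group, its chain and Ir6.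

The drawing leaves some things open. Do the two hydrogens travel in step? Does the carbonyl stretch on the way? Ir6-H6 is 1.58 Å in the first minimum and 1.86 Å at the saddle point. N1-H1 is 1.02 Å in the first minimum and 1.19 Å at the saddle point. C4-H6 is 1.23 Å in the transition state and 1.09 Å in the second minimum, and O3-H1 is 0.97 Å in the second minimum. At the transition state the hydride lies nearer to carbon than to the metal but still bridges both, and the proton is on the move. The saddle-point length of O3-H1 is left out, as the method fixes it less well. O3-C4 is 1.21 Å in the first minimum, 1.33 Å at the saddle and 1.42 Å in the second minimum. Does the proton line up between N1 and O3 as it crosses? The angle N1-H1-O3 measures 165° in the transition state. Does the metal tighten its grip on the chelate? Ir6-N1 moves from 2.14 Å in the first minimum to 2.08 Å in the transition state and to 1.91 Å in the second minimum. Ir6-O7 is 2.02 Å in the transition state, against 2.07 Å in the first minimum and 2.00 Å in the second minimum.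

What does the climb cost, and where does it end? OrbMol v2 aims to copy ωB97M-V/def2-TZVPD; a small network taught at that level on like steps corrected its electronic energies. The electronic energies hold no zero-point energy, while a hydrogen moves in this step. Barriers are counted from the first minimum, in gas-phase electronic energy. This step has a barrier that comes to 25.0 kcal/mol. The barrier counts from one arrangement and conformer of the partners, and a lower one is not ruled out. The end lies 2.7 kcal/mol above the start.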